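`C[C:9](c1ccoc1C1=CN2CCC1CC2)=[O:6].[FeH2:7]<-1<-2(<-[P:1](C(C)C)(CC[NH:4]1CC[P:3]2(C(C)C)C(C)C)C(C)C)<-[C-]#[O+]`

The organic partner is a ketone: carbonyl carbon C9 carries O6, a methyl group and a furan ring, and the neighbouring furan carbon carries the alkene carbon of a bridged bicyclic amine; this ketone has no drawn bond to iron Fe7, the metal of the iron dihydride complex. The step, from the ketone and that complex to the ion pair, reads `C[C:9](c1ccoc1C1=CN2CCC1CC2)=[O:6].[FeH2:7]<-1<-2(<-[P:1](C(C)C)(CC[NH:4]1CC[P:3]2(C(C)C)C(C)C)C(C)C)<-[C-]#[O+]>>C[C@@H:9](c1ccoc1C1=CN2CCC1CC2)[O-:6].[FeH+:7]<-1<-2(<-[C-]#[O+])<-[P:3](C(C)C)(C(C)C)CC[NH:4]1CC[P:1]2(C(C)C)C(C)C`. Arrows in the drawing mark ligands that give both electrons of the bond. At the start the two drawn molecules lie together as a single complex. At the start Fe7 holds carbon monoxide and an amine pincer with two diisopropylphosphino arms. Each arm of that pincer runs through a carbon chain from N4 to P1 or P3, N4 carries H4, and Fe7 also carries the hydrides H7a and H7b. What happens here is a hydride transfer from iron to a carbonyl carbon, which gives an ion pair. By the drawing, C9-H7b forms while Fe7-H7b breaks. Behind the structures and energies stands a neural network potential, OrbMol v2. In the end structure, O6 carries the negative charge of an alkoxide, C9 carries the former H7b, and Fe7 carries the positive charge.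

The forecaster saw the structures, the type of step, the method and a remark on the start, but no number. The forecaster reasoned that the opposing hydrides pushed against each other across Fe7, which left H7b strongly hydridic and loosely held, while the electron-rich phosphine arms kept the metal able to give up a hydride despite the withdrawing carbon monoxide. It judged that H4 sat beside the Fe7-H7b bond and formed a hydrogen bond to O6, which held the ketone in the outer sphere, polarised it and eased the transfer as charge built on O6. It then weighed the furan ring, whose conjugation with C9 weakened the ketone as an acceptor and was lost on reduction, along with the crowding from the bicyclic amine and the isopropyl groups, and it concluded that the transfer was not free. Separating charge in the gas phase cost energy, it reasoned, but the tight contact between the alkoxide and H4, the relief of the opposing hydrides and the help of H7a at the open site largely paid for it. It judged that a mildly uphill step pointed to a somewhat late saddle point, with H7b still far from C9 and Fe7-H7b moderately stretched.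

The complex was taken as a singlet throughout. How high does the barrier lie, and where does the ion pair lie? OrbMol v2 imitates ωB97M-V/def2-TZVPD; a small network trained at this level on similar steps corrected its electronic energies. Zero-point energy is missing from the electronic energies, while a hydrogen moves in this step. Barriers are counted from the first minimum, in gas-phase electronic energy. The calculation yields a 10.5 kcal/mol barrier. The barrier is counted from one conformer and arrangement of the partners, and a lower one is not ruled out. The second minimum sits 6.7 kcal/mol above the first. On the barrier the forecaster gave 11.0 kcal/mol, which is 0.5 kcal/mol too high, and the forecast of 3.0 kcal/mol for the end minus the start turned out 3.7 kcal/mol too low.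

How far has H7b travelled? C9-H7b is 1.62 Å in the transition structure, and the guess for C9-H7b at the saddle, 1.60 Å, proved 0.02 Å too short. Fe7-H7b reads 1.68 Å in the transition state, and the guess for Fe7-H7b at the transition state, 1.65 Å, lay 0.03 Å too short. What holds the ketone oxygen? O6···H4 reads 1.92 Å at the saddle, and N4-H4 is 1.03 Å at the saddle point. At the transition state O6-C9 is 1.26 Å. What of the metal's remaining ligands? Fe7-H7a is 1.53 Å in the transition structure, and Fe7-N4 is 2.07 Å at the transition state. Fe7-P1 is 2.22 Å at the transition state, and at the saddle point Fe7-P3 is 2.20 Å. H4 stays on N4, and at the end it holds O6 in an ion pair, and its own move was not followed. It is not drawn, but at the end H7b is still held by Fe7 as well. No bond lengths are given for the start and the end, as too few were checked.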